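Which bonds have to be broken and made, atom by atom, in `O=[C:2]1[CH2:8][CH:7]=[CH:1][C@@H:4](C(F)(F)F)[O:6]1>>O=[C:2]=[O:6].FC(F)(F)/[CH:4]=[CH:1]\[CH:7]=[CH2:8]`? The step drawn here, read from left to right, is a retro-hetero-Diels-Alder loss of carbon dioxide from a 3,6-dihydro-2-pyranone to a diene. C8-C2 and C4-O6 are the two bonds that have to break. The reactant `O=[C:2]1[CH2:8][CH:7]=[CH:1][C@@H:4](C(F)(F)F)[O:6]1` is a six-membered ring, read round as C2, C8, C7, C1, C4 and O6. C2 is the carbonyl carbon, bearing its exocyclic oxygen and bonded to the ring oxygen O6; C8 is a methylene carbon; C7 and C1 carry one hydrogen each and share the ring double bond; C4 is a stereocentre with one hydrogen and the trifluoromethyl group. C2 leaves with both of its oxygens as `O=[C:2]=[O:6]`, and O6-C2 rises to a double bond. C4, C1, C7 and C8 make up the diene `[CH2:8]=[CH:7]/[CH:1]=[CH:4]\C(F)(F)F`: C8-C7 rises to a double bond, C1-C4 rises to a double bond, and C7-C1 drops to a single bond. C8 is the methylene end of the diene, and at the other end the trifluoromethyl group on C4 and C7 stand cis across C1-C4. The barriers told here are electronic energies, all at B3LYP-D3(BJ)/def2-SVP; as its zero a barrier has the reactant at its lowest located minimum; a solvent model enters by single points alone, on the geometries optimised in the gas phase. The barrier of this step is 49.4 kcal/mol in the gas phase, 48.4 kcal/mol in a conductor-like polarizable continuum model of acetonitrile; that makes a shift of -1.0 kcal/mol. Across the 493 steps counted in this class, the median shift of the barrier is -2.4 kcal/mol; eight of ten lie between -4.2 kcal/mol and -0.8 kcal/mol; this step, itself counted, lies within that span. Should a further step of the class come up, take 2.4 kcal/mol off the value in the gas phase, and the result estimates that step's barrier in the conductor-like model of acetonitrile; that estimate has a margin of 1.8 kcal/mol (so far does the span reach from its median); the margin takes up the spread of the shift: how near a continuum model comes to a real solvent is another matter; at 1.8 kcal/mol the margin is over half of the median's 2.4 kcal/mol: the rule says which way the barrier shifts rather than how far. This step's barrier by the rule is 49.4 kcal/mol less 2.4 kcal/mol, which is 47.0 kcal/mol, while the conductor-like model of acetonitrile gives 48.4 kcal/mol, a distance of 1.4 kcal/mol, inside the margin; had nothing been taken off, only 1.0 kcal/mol would lie between the two: this step is served better without the rule. B3LYP-D3(BJ)/def2-SVP puts this step's gas-phase barrier too low: on the same geometries ωB97M-V/def2-TZVP gives 57.4 kcal/mol.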